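`C=[C:9]([C:5](=O)O)[C@@H:3](C)[O:7]O`

A: The ring in which the bonds change has four atoms at the saddle point, C3, C9, C5 and O7, and the step is `C=[C:9]([C:5](=O)O)[C@@H:3](C)[O:7]O>>C=[C:9]=[CH:3]C.O=[C:5](O)[O:7]O`.

B: Take it from the drawing. What sits where, and what changes?

A: C3 bears a methyl group and O7, which carries the hydroxyl end of the peroxide chain. C9 bears the methylene end and the acid carbon C5. C5-O7 forms as a new bond. C5-C9 breaks and C3-O7 breaks. C3-C9 rises to a double bond. One product is `C=C=CC`, the other `O=C(O)OO`.

B: Which geometries do we work with?

A: The saddle point and the minima on both sides were optimised at B3LYP-D3(BJ)/def2-SVP. Every other level here is a single point on those geometries.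

B: Then the questions are open. How high is the barrier at the level of the geometries? What do the other levels give on those same structures? How far does each one stand from the first?

A: Barriers are counted from the minimum at the reactant end of the path; unless something else is named they are given in electronic energy, in the gas phase, at B3LYP-D3(BJ)/def2-SVP. For this step the calculation gives a barrier in electronic energy above the minimum at the reactant end of the path at B3LYP-D3(BJ)/def2-SVP in the gas phase that comes to 74.7 kcal/mol.

B: And the level with the same basis set and no dispersion term?

A: That single point yields a barrier in electronic energy above the minimum at the reactant end of the path at B3LYP/def2-SVP//B3LYP-D3(BJ)/def2-SVP in the gas phase that comes to 74.3 kcal/mol.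

B: Now the level that changes both functional and basis set.

A: There the step has a barrier in electronic energy above the minimum at the reactant end of the path at ωB97M-V/def2-TZVP//B3LYP-D3(BJ)/def2-SVP in the gas phase that comes to 77.7 kcal/mol.

B: Now the reaction energies, in the same order of levels.

A: The step starts with a reaction energy in electronic energy between the minima at the two ends of the path at B3LYP-D3(BJ)/def2-SVP in the gas phase that comes to 25.7 kcal/mol. Next comes a reaction energy in electronic energy between the minima at the two ends of the path at B3LYP/def2-SVP//B3LYP-D3(BJ)/def2-SVP in the gas phase that comes to 23.9 kcal/mol. The third entry is a reaction energy in electronic energy between the minima at the two ends of the path at ωB97M-V/def2-TZVP//B3LYP-D3(BJ)/def2-SVP in the gas phase that comes to 25.2 kcal/mol.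

B: Back to the barrier. What separates the first two levels?

A: At B3LYP-D3(BJ)/def2-SVP, in electronic energy, the D3(BJ) dispersion term moves the barrier, counted from the minimum at the reactant end of the path, by 0.4 kcal/mol, which counts as about the same.

B: And the remaining level, measured against the level of the geometries?

A: Set against B3LYP-D3(BJ)/def2-SVP, ωB97M-V/def2-TZVP//B3LYP-D3(BJ)/def2-SVP raises the barrier, counted from the minimum at the reactant end of the path, by 3.0 kcal/mol, both in electronic energy in the gas phase.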